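Read the two partners as drawn, `C[C:5](C)=[S+:3][O-:4]` and `c1ccc([C:7]#[CH:2])nc1`. C5 carries two methyl groups and is double-bonded to S3, which bears the positive charge and holds O4, the negative end. C7 carries a pyridine ring, joined through the ring carbon next to nitrogen, and C2 carries only a hydrogen. The whole change reads `C[C:5](C)=[S+:3][O-:4].c1ccc([C:7]#[CH:2])nc1>>C[C:5]1(C)[S:3][O:4][CH:2]=[C:7]1c1ccccn1`.

As drawn, from left to right, this step is a 1,3-dipolar cycloaddition of a sulfine (a thiocarbonyl oxide) to an alkyne.

Two bonds form, C5-C7 and O4-C2, and they close a ring of five atoms with S3 and O4 side by side. C5-S3 drops to a single bond, and the triple bond C7-C2 ends as a ring double bond.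

From the structures one would expect the pyridine ring on C7 to polarise the alkyne in the direction that suits the dipole. The forecaster reasoned that the ring should also steady the charge developing at C7. The forecaster argued that C5 would add to the barrier on becoming quaternary beside the ring-bearing carbon. Bending the alkyne out of line should cost energy too. The forecaster concluded that the barrier should come from weighing that match against those costs. For the overall change, two new single bonds would replace the alkyne pi bond and the weak carbon-sulfur pi interaction. The forecaster thought that exchange strongly favourable, and it expected conjugation with the pyridine ring to help the product. The weak sulfur-oxygen bond and the gem-dimethyl carbon should temper the gain.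

To put energies on this: energies are given in electronic energy at ωB97M-V/def2-TZVP//B3LYP-D3(BJ)/def2-SVP in the gas phase, unless something else is named, and a barrier is counted from the separated molecules. The calculation gives a barrier of 21.0 kcal/mol in electronic energy above the separated molecules at ωB97M-V/def2-TZVP//B3LYP-D3(BJ)/def2-SVP in the gas phase. The blind forecast of 21.0 kcal/mol for the barrier in electronic energy above the separated molecules at ωB97M-V/def2-TZVP//B3LYP-D3(BJ)/def2-SVP in the gas phase was exactly right, which counts as a hit.

Another starting point is the pair already sitting together. That second zero brings a barrier of 28.5 kcal/mol in electronic energy above the complex of the two partners at ωB97M-V/def2-TZVP//B3LYP-D3(BJ)/def2-SVP in the gas phase. Counted from the complex of the two partners the barrier in electronic energy at B3LYP-D3(BJ)/def2-SVP in the gas phase is 11.2 kcal/mol higher than counted from the separated molecules. Keep basis-set superposition in mind: with a double-zeta basis, partners that sit close use each other's basis functions, so the complex and the saddle point both come out a few kcal/mol too low relative to the separated molecules.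

Now the level of theory, on unchanged structures.

Keeping the structures of the saddle point and of the minima on both sides as B3LYP-D3(BJ)/def2-SVP gave them, the barrier in electronic energy above the separated molecules in the gas phase is 9.2 kcal/mol at B3LYP-D3(BJ)/def2-SVP, 21.1 kcal/mol at M06-2X/def2-TZVP, 17.7 kcal/mol at ωB97X-D/6-311+G(d,p), 14.2 kcal/mol at ωB97X-D/def2-SVP and 21.0 kcal/mol at ωB97M-V/def2-TZVP. One level at a time, in electronic energy in the gas phase, the change from B3LYP-D3(BJ)/def2-SVP to ωB97X-D/def2-SVP//B3LYP-D3(BJ)/def2-SVP raises the barrier, counted from the separated molecules, by 5.1 kcal/mol. Next, in electronic energy in the gas phase, the change from B3LYP-D3(BJ)/def2-SVP to ωB97X-D/6-311+G(d,p)//B3LYP-D3(BJ)/def2-SVP raises the barrier, counted from the separated molecules, by 8.5 kcal/mol. In a third comparison, in electronic energy in the gas phase, the change from B3LYP-D3(BJ)/def2-SVP to M06-2X/def2-TZVP//B3LYP-D3(BJ)/def2-SVP raises the barrier, counted from the separated molecules, by 11.9 kcal/mol.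

Then comes where the step leads. The path ends with a -42.7 kcal/mol reaction energy in electronic energy between the minima at the two ends of the path at ωB97M-V/def2-TZVP//B3LYP-D3(BJ)/def2-SVP in the gas phase. The geometry's own level has a -52.0 kcal/mol reaction energy in electronic energy between the minima at the two ends of the path at B3LYP-D3(BJ)/def2-SVP in the gas phase. The two sides show a -50.2 kcal/mol reaction energy in electronic energy between the separate, relaxed molecules of the two sides at ωB97M-V/def2-TZVP//B3LYP-D3(BJ)/def2-SVP in the gas phase. The blind forecast of -38.0 kcal/mol for the reaction energy in electronic energy between the separate, relaxed molecules of the two sides at ωB97M-V/def2-TZVP//B3LYP-D3(BJ)/def2-SVP in the gas phase was 12.2 kcal/mol too high.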